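`COC(=O)[C:5]1=[C:1](c2ccccc2F)[N:8](C)[C:7](=[O:2])[C:10]1=[O:4]>>COC(=O)[C:5](/[C:1](c1ccccc1F)=[N:8]/C)=[C:10]=[O:4].[C-:7]#[O+:2]`

`COC(=O)[C:5]1=[C:1](Br)[N:8](C)[C:7](=[O:2])[C:10]1=[O:4]>>COC(=O)[C:5](/[C:1](Br)=[N:8]/C)=[C:10]=[O:4].[C-:7]#[O+:2]`

Each of the two reactions drawn here, read from left to right, is a loss of carbon monoxide from a pyrrole-2,3-dione to an imidoylketene.

The single change between the two structures is the group on C1: the 2-fluorophenyl member carries a benzene ring there, with a fluorine on the ring carbon next to the one joined to C1, and the bromo member carries a bromine atom. Everything else is the same in both. Each starting molecule is built on a five-membered ring of four carbons and one nitrogen. Going round it from the changed position, C1 is double-bonded to C5, C5 is joined to C10, C10 to C7, C7 to N8, and N8 back to C1. C5 bears a methyl ester group, C7 is a carbonyl carbon with O2, C10 is a carbonyl carbon with O4, and N8 bears a methyl group.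

Two bonds break in both reactions, N8-C7 and C7-C10, and the drawing shows no bond forming between atoms that were apart. C7 and O2 leave as carbon monoxide, with C7-O2 rising to a triple bond, and the ring opens. In the remaining chain, N8-C1 rises to a double bond, C5-C1 drops to a single bond, and C10-C5 rises to a double bond. The changed group sits on C1, which keeps its three neighbours and stands next to N8, one end of a breaking bond. The other product is an open-chain ketene, with C10 at its end, the ester on C5, and the changed group on the imine carbon C1.

A gap is called only where it is larger than 1.0 kcal/mol; either member's barrier starts from the reactant at its lowest located minimum; no structure is optimised anew for either level: the geometries are those of B3LYP-D3(BJ)/def2-SVP; electronic energy and the gas phase hold for every barrier here. The 2-fluorophenyl member comes to a barrier of 46.3 kcal/mol at B3LYP/def2-SVP, the bromo member to one of 41.2 kcal/mol; between the two lies a gap of 5.1 kcal/mol, the bromo member being the lower. For the 2-fluorophenyl member the barrier at B3LYP-D3(BJ)/def2-SVP is 45.4 kcal/mol, for the bromo member it is 41.0 kcal/mol; the gap is 4.4 kcal/mol, and the lower barrier is the bromo member's. Going from B3LYP/def2-SVP to B3LYP-D3(BJ)/def2-SVP, the barrier of the 2-fluorophenyl member moves by -0.9 kcal/mol, that of the bromo member by -0.2 kcal/mol; taken as the bromo member's barrier less the 2-fluorophenyl member's, the gap is -5.1 kcal/mol at B3LYP/def2-SVP and -4.4 kcal/mol at B3LYP-D3(BJ)/def2-SVP, a move of 0.7 kcal/mol. For the 202 pairs counted in this class, which 139 reactions make up, a gap moves by 0.2 kcal/mol in the median where a barrier moves by 0.6 kcal/mol (sizes alone), and by 0.3 kcal/mol or less in eight pairs of ten; counted over the 143 pairs whose gap is called at B3LYP/def2-SVP: the same order at B3LYP-D3(BJ)/def2-SVP in 136, the other order in none, too close to call in 7; the count holds this pair too. With a further pair of the class in view, what the gap is at B3LYP/def2-SVP serves as the estimate at B3LYP-D3(BJ)/def2-SVP, and 0.3 kcal/mol is what eight of ten keep within; the barriers themselves move at least twice as far: 0.6 kcal/mol in the median against 0.2 kcal/mol; how true either level is lies outside these numbers. This pair's gap moves by 0.7 kcal/mol, beyond the 0.3 kcal/mol that eight of ten keep; the pair's order holds: the bromo member has the lower barrier at B3LYP/def2-SVP and at B3LYP-D3(BJ)/def2-SVP.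

How often such an estimate holds was counted on some computed cases of the class; for further cases it may hold less often.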